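`CC(C)[C:4]1=[CH:1][CH:2]=[CH:7][C@H:5]1[B:3](C)C>>CC(C)[C:4]1=[CH:5][C@H:7]([B:3](C)C)[CH:2]=[CH:1]1`

`C[B:3](C)[C@H:5]1[CH:7]=[CH:2][CH:1]=[C:4]1Br>>C[B:3](C)[C@@H:7]1[CH:5]=[C:4](Br)[CH:1]=[CH:2]1`

The two reactions drawn here belong to one class: read from left to right, each is a [1,5]-sigmatropic shift of a boryl group around a cyclopentadiene ring.

What stays the same in the isopropyl member and the bromo member is the frame: a five-membered carbon ring with two double bonds and a dimethylboryl group on its one saturated ring carbon. In each reactant that carbon is C5, which bears B3 and one hydrogen and is joined to C4 and C7. From C7 the ring runs through C2 and C1 back to C4. In both reactions B3-C7 forms and B3-C5 breaks, and B3 is bonded in the product to the ring neighbour of its starting carbon. Around the ring, C7-C2 and C1-C4 each drop to a single bond, while C5-C4 and C2-C1 each rise to a double bond. The one change between the members is the group on C4: an isopropyl group in the isopropyl member, a bromine atom in the bromo member. C4 stands next to C5, the atom that loses boron, and two bonds from C7, the atom that gains it. Each product is again a cyclopentadiene ring, with C7 as its saturated carbon, carrying B3 and one hydrogen. The changed group remains on C4, now joined to C5 by the new double bond.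

The level and the medium stay the same throughout: B3LYP-D3(BJ)/def2-SVP, in the gas phase; each structure is optimised at B3LYP-D3(BJ)/def2-SVP, and the harmonic frequencies are computed on it at the same level; a gap is called only where it is larger than 1.0 kcal/mol; the two barriers have the same kind of zero: the reactant at its lowest located minimum; a free energy here means 298.15 K and an ideal gas at 1 atm for every molecule.

In electronic energy one finds a barrier of 3.6 kcal/mol for the isopropyl member and of 4.7 kcal/mol for the bromo member; the gap is 1.1 kcal/mol, and the lower barrier is the isopropyl member's.

The barriers in free energy are 3.9 kcal/mol for the isopropyl member and 5.5 kcal/mol for the bromo member; between the two lies a gap of 1.6 kcal/mol, the isopropyl member being the lower.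

Going from electronic energy to free energy, the barrier of the isopropyl member moves by +0.3 kcal/mol, that of the bromo member by +0.8 kcal/mol: the gap (the bromo member's barrier less the isopropyl member's) goes from +1.1 kcal/mol to +1.6 kcal/mol and so moves by 0.5 kcal/mol.

Taking the counted pairs of the class together, 71 pairs of 53 reactions, the sizes of the moves have these medians: 0.6 kcal/mol for a barrier, 0.3 kcal/mol for a gap; for eight of ten gaps the move is 0.7 kcal/mol or less; where the gap is called in electronic energy, in 45 pairs, the order holds in free energy in 36, turns in none and is too close to call in 9; this pair is among those counted.

As for a further pair of this class, the gap in free energy is usually found within 0.7 kcal/mol of the gap in electronic energy; against a gap's 0.3 kcal/mol, a barrier's own median move is 0.6 kcal/mol: twice as much or more; what is counted is what the change of the kind of energy does to a pair's gap, not the error of the harmonic treatment.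

With 0.5 kcal/mol, the move of this pair's gap lies within the allowance of 0.7 kcal/mol; the pair's order holds: the isopropyl member has the lower barrier in electronic energy and in free energy.

How often such an estimate holds was counted on some computed cases of the class; for further cases it may hold less often.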